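`C=C/[CH:7]=[N+:9](/C)[O-:8].C[C:1]#[CH:5]>>C=C[C@@H:7]1[N:9](C)[O:8][CH:5]=[C:1]1C`

`C/[N+:9]([O-:8])=[CH:7]/C1CC1.C[C:1]#[CH:5]>>C[N:9]1[O:8][CH:5]=[C:1](C)[C@@H:7]1C1CC1`

Taken from left to right as drawn, the one reaction is a 1,3-dipolar cycloaddition of a nitrone to an alkyne and so is the other.

Note to self: the vinyl member and the cyclopropyl member share the alkyne, with a methyl group on C1 and a hydrogen on C5, and both nitrones carry a methyl group on N9. Left-hand side of each: two separate molecules, the nitrone with its C7-N9 double bond, positive N9 and negative O8, and the alkyne with its C1-C5 triple bond. Right-hand side of each: one neutral molecule, a ring of five atoms running C7, N9, O8, C5, C1 and back to C7. Two bonds form, the same in both members: C7-C1 and O8-C5. C7-N9 drops to a single bond. C1-C5 drops to a double bond. The formal charges on N9 and O8 are gone. Now the one change of group. The vinyl member has a vinyl group where the cyclopropyl member has a cyclopropyl group, and in both it is bonded to C7. That puts it directly on an atom whose bonds change, on each side: on the left on the double-bonded carbon of the nitrone, on the right on the ring carbon bonded to C1 and N9.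

The four reaction energies are electronic energies, computed at B3LYP-D3(BJ)/def2-SVP; right-hand side less left-hand side, taken between the separate, relaxed molecules of the two sides: that is either member's reaction energy; which member has the lower, that is the more negative, reaction energy is said only for differences above 1.0 kcal/mol; the structures of reactants and products were optimised once, in the gas phase, and both media use them. In the gas phase the reaction energy of the vinyl member is -41.0 kcal/mol and that of the cyclopropyl member -47.1 kcal/mol; the cyclopropyl member's reaction energy is the lower of the two, by 6.1 kcal/mol. In a conductor-like polarizable continuum model of toluene the vinyl member shows a reaction energy of -37.9 kcal/mol, the cyclopropyl member one of -43.5 kcal/mol: the cyclopropyl member is lower in reaction energy by 5.6 kcal/mol. The difference, the cyclopropyl member's reaction energy less the vinyl member's, is what a formal exchange would cost or give: the cyclopropyl member's reaction forwards together with the vinyl member's backwards. On going from the gas phase to the conductor-like model of toluene the reaction energy of the vinyl member shifts by +3.1 kcal/mol, the one of the cyclopropyl member by +3.6 kcal/mol: the difference goes from -6.1 kcal/mol to -5.6 kcal/mol, a change of 0.5 kcal/mol. For 301 pairs from 307 reactions of the class, one reaction energy shifts by 2.9 kcal/mol and a pair's difference by 0.2 kcal/mol (median sizes); in eight pairs out of ten the difference changes by 0.5 kcal/mol at most; ranking is possible in the gas phase for 193 pairs: in the conductor-like model of toluene the ranking comes out the same in 183, opposite in none, too close to call in 10; this pair was itself counted. If a further pair from the class is to be judged, no correction is applied: the difference in the gas phase is taken over in the conductor-like model of toluene, and eight times out of ten that misses by 0.5 kcal/mol or less; in 183 of the 193 ranked pairs the lower member stays the same; one reaction energy alone shifts by 2.9 kcal/mol in the median, at least double the 0.2 kcal/mol of a difference; what is measured is the change of medium, not the error of the continuum model. Held against that rule, this pair's difference changes by 0.5 kcal/mol, within the rule's 0.5 kcal/mol; in the gas phase as in the conductor-like model of toluene, the lower reaction energy belongs to the cyclopropyl member.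

How often such an estimate holds was counted on some computed cases of the class; for further cases it may hold less often.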